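In `N#CC[N:8]=[N+:2]=[N-:7].C1CC1[CH:6]=[CH2:4]>>N#CC[N:8]1[N:2]=[N:7][C@@H:6](C2CC2)[CH2:4]1`, the reacting atoms of the azide are N8, N2 and N7, those of the alkene are C6 and C4, a cyanomethyl group sits on N8, and a cyclopropyl group sits on C6. As drawn, from left to right, this step is a 1,3-dipolar cycloaddition of an azide to an alkene.

The azide is a chain of three nitrogen atoms. N8 at one end carries the methylene group that links it to the cyano group, N2 in the middle bears the formal positive charge, and N7 at the other end bears the formal negative charge and has no substituent. One methylene carbon stands between N8 and the cyano group, so the cyano carbon and nitrogen lie outside the set of reacting atoms. The second molecule is a monosubstituted alkene: C4 is a methylene end with two hydrogens, and C6 carries one hydrogen and the three-membered ring of the cyclopropyl group. That ring stands unchanged in the drawn product.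

Two bonds form. N8-C4 joins the substituted end of the azide to the methylene end of the alkene, and N7-C6 joins the bare end of the azide to the carbon bearing the cyclopropyl group. N8-N2 drops to a single bond, and C4-C6 drops to a single bond. The product holds a new five-membered ring of three nitrogens and two carbons, with no formal charges and a double bond between N2 and N7. N8 now bears the cyanomethyl group and C4, while C6 bears hydrogen, the cyclopropyl group and N7, and is a stereocentre drawn in one configuration.

Both barriers are electronic energies in the gas phase, counted from the separated molecules, on geometries from B3LYP-D3(BJ)/def2-SVP. This step's barrier is 13.3 kcal/mol at B3LYP-D3(BJ)/def2-SVP and 16.8 kcal/mol at B3LYP-D3(BJ)/def2-TZVP: it moves by +3.5 kcal/mol. The class's own record, 443 steps computed alike: a median move of +4.2 kcal/mol, eight of ten from +3.4 kcal/mol to +5.3 kcal/mol: this step lies inside that span. The barrier at B3LYP-D3(BJ)/def2-SVP with the class's median added came within 1.1 kcal/mol of the barrier at B3LYP-D3(BJ)/def2-TZVP in eight of ten or more of these steps: allow for as much on a next step of the class. Held against this step: the sum, 17.5 kcal/mol, lies 0.7 kcal/mol from the barrier at B3LYP-D3(BJ)/def2-TZVP, 16.8 kcal/mol: inside the allowance.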